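For the step `CC(=O)[CH:6]=[N+:4]=[N-:3].C/[CH:9]=[CH:7]/C1CCC1>>CC(=O)[C@H:6]1[N:4]=[N:3][C@H:7](C2CCC2)[C@H:9]1C`, how high is the barrier, how long are the two forming bonds at the transition state, and where does that transition state stand on the path?

The forecaster could see the structures, the bonds that change, the level and the medium, but it could see no number of the calculation. The step drawn here, read from left to right, is a 1,3-dipolar cycloaddition of a diazo compound to an alkene. Partner A is `CC(=O)[CH:6]=[N+:4]=[N-:3]`, which bears N3, N4 and C6, and partner B is `C/[CH:9]=[CH:7]/C1CCC1`, which bears C7 and C9. In the drawing, C6 bears the acetyl group and N3 is the terminal nitrogen of the diazo unit. C9 bears the methyl group and C7 bears the cyclobutyl ring. The new bonds C6-C9 and N3-C7 close a five-membered ring of C6, N4, N3, C7 and C9. C6-N4 and C9-C7 drop to single bonds.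

The forecaster reasoned that the acetyl group would pull electron density from C6, and so mistook C6 for the electrophilic end of the dipole, although in a diazo compound this carbon is the nucleophilic end. On that mistaken premise, it expected the alkene to attack C6 with its more exposed carbon C9. It argued that C7 could better stabilize a partial positive charge as C6-C9 ran ahead. The forecaster expected C6-C9 to be the shorter forming bond at the transition state and N3-C7 to lag, with the cyclobutyl ring on C7 adding reluctance. It thought that partner B with its two alkyl substituents would be a sluggish partner for a diazo dipole. The forecaster reasoned that both alkene ends would have to pyramidalize and that the dipole would have to bend. It judged that the acetyl group would help only moderately by narrowing the frontier gap. The forecaster concluded that the transition state would be central once the progress of the two bonds was averaged.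

Now the saddle point itself. The calculation locates it with a single imaginary frequency of 454i cm-1, and the path runs in one stage. There the reacting atoms form a ring of five atoms, and the carbonyl group on C6 is s-trans. C6-C9 makes up 60% of the stretching of the two forming bonds in the imaginary mode, and N3-C7 makes up 40% of the stretching of the two forming bonds in the imaginary mode. The optimised structure has C6-C9 measuring 2.25 Å at the transition state; the forecast of 2.22 Å for C6-C9 was 0.03 Å too short, which counts as a hit. The other forming bond shows N3-C7 measuring 2.17 Å. The forecast of 2.50 Å for N3-C7 was 0.33 Å too long. The path ends with C6-C9 measuring 1.54 Å at the product end of the path and N3-C7 measuring 1.49 Å.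

What of the bond orders? The bond orders are of Wiberg's kind, in the IAO basis and the charges are IAO charges, at B3LYP-D3(BJ)/def2-SVP. In these terms the saddle point carries a bond order of 0.35 for C6-C9 at the transition state and a bond order of 0.35 for N3-C7. Within the partners the same structure shows a bond order of 1.21 for C6-N4, a bond order of 1.50 for C9-C7 and a bond order of 2.25 for N4-N3. C6-C9 and N3-C7 are about equally far along at the transition state. On the progress of the forming bonds, the two forming bonds have made 36% of their change in bond order on average at the transition state. The blind forecast that the transition state would be central does not hold: this is an early transition state.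

How high is the climb? Unless the sentence names something else, read every energy as electronic energy at M06-2X/def2-TZVP on geometries from B3LYP-D3(BJ)/def2-SVP in the gas phase and every barrier as measured from the separated molecules. Across the whole step the calculation gives a reaction energy that comes to -26.4 kcal/mol in electronic energy between the separate, relaxed molecules of the two sides at M06-2X/def2-TZVP//B3LYP-D3(BJ)/def2-SVP in the gas phase. Among the frontier orbitals of the separated partners, the gap from the HOMO of partner B to the LUMO of partner A at B3LYP-D3(BJ)/def2-SVP, 4.4 eV, is smaller than the gap from the HOMO of partner A to the LUMO of partner B at B3LYP-D3(BJ)/def2-SVP, 7.3 eV. For the cost of reaching the transition-state shapes, the electronic distortion energy of partner A at B3LYP-D3(BJ)/def2-SVP in the gas phase, 25.4 kcal/mol, is larger than that of partner B, 10.3 kcal/mol. The 25.4 kcal/mol of electronic energy to distort partner A, the 10.3 kcal/mol of electronic energy to distort partner B and the electronic interaction energy of -19.5 kcal/mol between them add up to the barrier of 16.2 kcal/mol in electronic energy above the separated molecules at B3LYP-D3(BJ)/def2-SVP in the gas phase. On the question of the medium, the barrier, counted from the separated molecules, rises by 1.5 kcal/mol on the way from the gas phase into a conductor-like polarizable continuum model of acetonitrile, at B3LYP-D3(BJ)/def2-SVP, in electronic energy. A second continuum gives this result: the barrier, counted from the separated molecules, moves by 0.9 kcal/mol on the way from the gas phase into the SMD (solvation model based on density) continuum model of toluene, at B3LYP-D3(BJ)/def2-SVP, in electronic energy: the two values count as about the same. Last comes the choice of method, where with the saddle point and the minima on both sides kept as optimised at B3LYP-D3(BJ)/def2-SVP, the barrier in electronic energy above the separated molecules in the gas phase comes to 16.2 kcal/mol at B3LYP-D3(BJ)/def2-SVP, 24.3 kcal/mol at B3LYP/6-31G(d), 15.7 kcal/mol at PBE0-D3(BJ)/def2-SVP, 22.8 kcal/mol at ωB97X-D/def2-TZVP and 22.4 kcal/mol at M06-2X/def2-TZVP. The blind forecast of 23.0 kcal/mol for the barrier in electronic energy above the separated molecules at M06-2X/def2-TZVP//B3LYP-D3(BJ)/def2-SVP in the gas phase was 0.6 kcal/mol too high, which counts as a hit.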